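For the step `CC(=O)[N-:5]/[N+:9](C)=[N:4]/C(F)F.FC(F)[C:1]#[CH:7]>>CC(=O)[N:5]1[N:9](C)[N:4](C(F)F)[CH:7]=[C:1]1C(F)F`, how far along its path does the saddle point lie, how does that go with the reaction energy inside its class and from class to class, and does this step go with its class?

Two bonds have to be made, N4-C7 and N5-C1, and no bond on the drawing is broken outright. N4-N9 drops to a single bond from the double bond of the reactant, and C7-C1 drops to a double bond from the triple bond of the alkyne. The step drawn here, read from left to right, is a 1,3-dipolar cycloaddition of an azimine to an alkyne.

The azimine `CC(=O)[N-:5]/[N+:9](C)=[N:4]/C(F)F` is an open chain of three nitrogens, N5, N9 and N4. N5, at one end, carries a formal negative charge and an acetyl group, whose carbonyl carbon is bonded directly to it. N9, in the middle, carries a formal positive charge and a methyl group. N4, at the other end, is joined to N9 by the double bond and carries a difluoromethyl group. The alkyne `[CH:7]#[C:1]C(F)F` has its triple bond between C1 and C7. C1 carries a second difluoromethyl group, and C7 carries a hydrogen atom and is the terminal carbon. Each difluoromethyl group is one carbon with two fluorine atoms and one hydrogen.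

The labels say which end goes to which carbon. N4, the end with the difluoromethyl group, is joined to C7, the carbon with the hydrogen atom. N5, the end with the acetyl group, is joined to C1, the carbon with the difluoromethyl group. Both new bonds form in the same step.

The product `CC(=O)[N:5]1[C:1](C(F)F)=[CH:7][N:4](C(F)F)[N:9]1C` has a ring of five atoms as drawn: three nitrogens in a row, N5, N9 and N4, and the two carbons C7 and C1, joined by the remaining double bond. N9 keeps its methyl group and is bonded to N5 and N4 by single bonds, and the product is drawn with no formal charge on any atom. The acetyl group on N5 and the difluoromethyl group on C1 are on adjacent ring atoms.

At the saddle point the reacting atoms N4, N9, N5, C1 and C7 form a ring of five atoms.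

Counted from the complex of the two partners, the energies are electronic, at B3LYP-D3(BJ)/def2-SVP in the gas phase; how far a bond has come is measured by the share made of its change in Wiberg bond order from end to end of the path. The step has a barrier of 15.0 kcal/mol and a reaction energy of -61.0 kcal/mol. The saddle point in numbers: N4-C7 2.16 Å (bond order 0.32) and N5-C1 2.20 Å (bond order 0.28).

29%: so far, on the mean, the two forming bonds have come at the saddle point; over 158 steps of the class, computed alike, the median is 30%, and the middle eight tenths run from 28% to 32%: this step lies at the lower edge of that span, within a point of its end. Halved at the median of their reaction energies, -51.5 kcal/mol, these steps show a median of 29% at the saddle points of the more downhill half and of 30% in the other half: within a point of each other: in this class the two halves do not part; this step is of the more downhill half. The 87 classes computed alike, cut in three by their median reaction energies: in the most downhill third (-107.9 kcal/mol to -31.5 kcal/mol) the classes' saddle points lie at a median of 27%, in the middle third at 39%, in the third at the uphill end (-9.5 kcal/mol to +39.7 kcal/mol) at 51%; this step's class, at -51.5 kcal/mol, is of the first third; for related steps textbooks know this direction, the more downhill the earlier the saddle point, as the Hammond postulate. In this step's class the bonds have come within 2 points of the class's median in eight of ten or more of the steps: so much to allow for on a next step of the class.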